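Notes to self: one saddle point, several numbers for it. The drawn step comes first: `C[N:8]=[C:10]=[N:1]c1ncco1.C[C:6](=[O:5])[OH:7]>>C/[N:8]=[C:10](/[NH:1]c1ncco1)[O:5][C:6](C)=[O:7]`. C10 is a carbon between two nitrogens, with a double bond drawn to each. N8 carries a methyl group. N1 carries a ring. That ring has five atoms, among them one oxygen and one nitrogen. On the acid side, C6 carries a methyl group, a double bond to O5 and a single bond to O7, and O7 holds H7.

The step drawn here, read from left to right, is an addition of a carboxylic acid to a carbodiimide over a ring of six, giving the O-acylisourea.

Now compare the two sides. Two bonds form, N1-H7 and C10-O5, and O7-H7 breaks. N1-C10 drops to a single bond. O5-C6 drops to a single bond, and C6-O7 rises to a double bond. So the oxygen that binds to carbon is the one that held no hydrogen.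

What is open: how high is the climb to the saddle point, from which zero is it counted, and what becomes of the number when the same geometries go to other levels?

Unless something else is named, barriers are counted from the separated molecules and given in electronic energy, in the gas phase, at ωB97M-V/def2-TZVP//B3LYP-D3(BJ)/def2-SVP. The saddle point carries a barrier of 10.2 kcal/mol at ωB97M-V/def2-TZVP//B3LYP-D3(BJ)/def2-SVP in the gas phase, in electronic energy, above the separated molecules.

The separated molecules are one possible start. The other is the minimum at the reactant end of the path, where the two partners sit together. Starting there, the calculation finds a barrier of 19.0 kcal/mol at ωB97M-V/def2-TZVP//B3LYP-D3(BJ)/def2-SVP in the gas phase, in electronic energy, above the complex of the two partners.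

How far apart do the two zeros lie? Counted from the complex of the two partners the barrier in electronic energy at B3LYP-D3(BJ)/def2-SVP in the gas phase is 12.5 kcal/mol higher than counted from the separated molecules. The depth of the complex is no sharp number here: in a double-zeta basis close partners borrow each other's basis functions, and that lowers both the complex and the transition state by a few kcal/mol against the separated molecules.

Next, keep the geometries and swap only the method for the energy. Side by side, on the geometries optimised at B3LYP-D3(BJ)/def2-SVP, the saddle point's and those of the minima on both sides, the barrier in electronic energy above the separated molecules in the gas phase comes to 4.4 kcal/mol at B3LYP-D3(BJ)/def2-SVP, 2.8 kcal/mol at PBE0-D3(BJ)/def2-SVP, 11.7 kcal/mol at ωB97X-D/6-311+G(d,p) and 10.2 kcal/mol at ωB97M-V/def2-TZVP. Now the shifts, one method at a time. From B3LYP-D3(BJ)/def2-SVP to PBE0-D3(BJ)/def2-SVP//B3LYP-D3(BJ)/def2-SVP the barrier, counted from the separated molecules, falls by 1.6 kcal/mol; both barriers are in electronic energy in the gas phase. From B3LYP-D3(BJ)/def2-SVP to ωB97X-D/6-311+G(d,p)//B3LYP-D3(BJ)/def2-SVP the barrier, counted from the separated molecules, rises by 7.3 kcal/mol; both barriers are in electronic energy in the gas phase.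

Where does the step lead? The step has a -4.2 kcal/mol reaction energy at ωB97M-V/def2-TZVP//B3LYP-D3(BJ)/def2-SVP in the gas phase, in electronic energy, between the minima at the two ends of the path. The path shows a -2.9 kcal/mol reaction energy at B3LYP-D3(BJ)/def2-SVP in the gas phase, in electronic energy, between the minima at the two ends of the path.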